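In `CCC[C:9]([S:2][CH2:1][CH:8]=[CH2:5])=[CH2:6]>>CCC[C:9](=[S:2])[CH2:6][CH2:5][CH:8]=[CH2:1]` one bond has to be made, C6-C5, and one has to be broken, S2-C1. The reactant is an open-chain sulfide with S2 as its link. On one side of S2 stands C9, which carries a propyl chain and a double bond to the methylene end C6. On the other side stands C1, a methylene carbon joined to C8, and C8 is double-bonded to the methylene end C5. Read along the chain, the atoms run C6, C9, S2, C1, C8, C5, and the two ends of this stretch are the carbons that have to join. The new single bond cannot stand alone, and the double bonds have to move as well. C6-C9 drops to a single bond. C8-C5 drops to a single bond. C9-S2 rises to a double bond. C1-C8 rises to a double bond. The product is a thioketone: C9 keeps its propyl chain, holds S2 by a double bond, and carries a chain running through C6 and C5 to C8 and C1. C1 and C5 trade roles. In the reactant C1 is bonded to sulfur and C5 is an alkene end; in the product C1 is the alkene end and C5 is a saturated carbon bonded to C6. C6 likewise changes from an alkene end to a saturated carbon between C9 and C5. All six bond changes belong to the same step. At its saddle point the reacting atoms form a ring of six atoms, a chair.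

Each number in a solvent rests on single points at the gas-phase geometries, in electronic energy at B3LYP-D3(BJ)/def2-SVP, and is set against the gas phase; the barrier is counted from the minimum at the reactant end of the path; up to 0.5 kcal/mol counts as about the same. For this step the calculation finds a barrier of 19.5 kcal/mol in the gas phase. In acetonitrile the conductor-like model lowers the barrier by 0.6 kcal/mol and SMD lowers it by 1.1 kcal/mol. In toluene the conductor-like model lowers the barrier by 0.3 kcal/mol and SMD lowers it by 0.9 kcal/mol: the first counts as about the same as in the gas phase. Acetonitrile and toluene leave the barrier about where the other does, 0.3 kcal/mol apart, both in the conductor-like model. Charges are IAO charges. The labelled atoms are, as drawn, C1, S2, C5, C6, C8 and C9, the six atoms of the chain from C6 to C5, and at them C6-C5 forms, S2-C1 breaks, C9-S2 and C1-C8 rise to double bonds, and C6-C9 and C8-C5 drop to single bonds. The labelled atoms bear 0.21 e less charge, whatever its sign, at the transition state than at the reactant end of the path. Take 100 steps computed alike whose labelled atoms bear over 0.10 e less charge, signs aside, at the transition state: acetonitrile in the conductor-like model lowers the barrier in 31 of them, leaves it about the same in 37 and raises it in 32; this step is among the 31 with the lower barrier; in SMD acetonitrile lowers this step's barrier.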